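I look at the reacting atoms in `C[C:3]([CH:8]=[CH2:9])=[CH2:6].N#Cc1cccc([CH:1]=[O:2])c1>>C[C:3]1=[CH:8][CH2:9][C@H:1](c2cccc(C#N)c2)[O:2][CH2:6]1`. C3 carries a methyl group and stands next to the methylene end C6. C8 carries the other methylene end, C9. C1 is the aldehyde carbon, and it bears a benzene ring with a cyano group at the meta position. O2 is the carbonyl oxygen on C1. Two bonds form: C9-C1 and C6-O2. C8-C3 rises to a double bond. C9-C8 drops to a single bond, as do C3-C6 and C1-O2. The drawn product has a ring of six atoms with O2 in it.

The step drawn here, read from left to right, is a hetero-Diels-Alder reaction of a diene with a heterodienophile.

What would one expect from these structures? One would expect an uncatalysed carbonyl partner to be a poor one. Its pi bond should be strong, and its oxygen lone pairs should help little. The forecaster reasoned that the barrier would exceed that of an all-carbon case. The forecaster thought the cyano group would lower the carbonyl antibonding orbital and ease the attack of the diene. It argued that the meta position would keep this help modest.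

Then the driving force. The forecaster reasoned that two pi bonds would give way to two sigma bonds. The new carbon-oxygen bond should be strong. It expected the loss of the conjugated aldehyde carbonyl to cost more than the loss of a simple alkene. The step should release less energy than a carbon-only cycloaddition. It should still run clearly downhill.

Now I need energies. Unless something else is named, an energy here is an electronic energy at ωB97M-V/def2-TZVP on geometries from B3LYP-D3(BJ)/def2-SVP in the gas phase and a barrier is counted from the separated molecules. The calculation gives a barrier of 25.2 kcal/mol above the separated molecules, in electronic energy at ωB97M-V/def2-TZVP//B3LYP-D3(BJ)/def2-SVP in the gas phase. Concerning the height of the climb, the blind forecast of 26.0 kcal/mol for the barrier in electronic energy above the separated molecules at ωB97M-V/def2-TZVP//B3LYP-D3(BJ)/def2-SVP in the gas phase came out 0.8 kcal/mol too high, which counts as a hit.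

I commit to that number as my starting kind of energy and go on from it. With zero-point energy I get a barrier of 26.7 kcal/mol above the separated molecules, in electronic energy with zero-point energy at ωB97M-V/def2-TZVP//B3LYP-D3(BJ)/def2-SVP in the gas phase. Enthalpy gives a barrier of 26.0 kcal/mol above the separated molecules, in enthalpy at ωB97M-V/def2-TZVP//B3LYP-D3(BJ)/def2-SVP in the gas phase. Free energy brings a barrier of 39.8 kcal/mol above the separated molecules, in free energy (harmonic, 1 atm) at ωB97M-V/def2-TZVP//B3LYP-D3(BJ)/def2-SVP in the gas phase. Treating the low modes after Grimme gives a barrier of 40.8 kcal/mol above the separated molecules, in free energy (low modes after Grimme, 1 atm) at ωB97M-V/def2-TZVP//B3LYP-D3(BJ)/def2-SVP in the gas phase.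

One choice remains. The standard state says at which pressure or concentration each molecule is counted, and for dissolved species that is a fixed molar concentration. Moving to that standard state gives a barrier of 37.9 kcal/mol above the separated molecules, in free energy (harmonic, 1 M) at ωB97M-V/def2-TZVP//B3LYP-D3(BJ)/def2-SVP in the gas phase. The low-mode version carries a barrier of 38.9 kcal/mol above the separated molecules, in free energy (low modes after Grimme, 1 M) at ωB97M-V/def2-TZVP//B3LYP-D3(BJ)/def2-SVP in the gas phase.

Next, the zero. Everything so far stands on the separated molecules. The complex at the reactant end of the path is a starting point of its own. From there I find a barrier of 27.9 kcal/mol above the complex of the two partners, in electronic energy at ωB97M-V/def2-TZVP//B3LYP-D3(BJ)/def2-SVP in the gas phase. In free energy the same saddle point shows a barrier of 32.4 kcal/mol above the complex of the two partners, in free energy (harmonic, 1 atm) at ωB97M-V/def2-TZVP//B3LYP-D3(BJ)/def2-SVP in the gas phase. One further figure links the two zeros. Counted from the complex of the two partners the barrier in electronic energy at B3LYP-D3(BJ)/def2-SVP in the gas phase is 4.5 kcal/mol higher than counted from the separated molecules. One caution: in a basis of this size each partner borrows the other's basis functions once the two are close, which lowers the complex and the transition state by a few kcal/mol against the separated molecules (basis-set superposition).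

Where does the step lead? The path ends with a reaction energy of -22.2 kcal/mol between the minima at the two ends of the path, in electronic energy at ωB97M-V/def2-TZVP//B3LYP-D3(BJ)/def2-SVP in the gas phase. The step also carries a reaction energy of -26.3 kcal/mol between the separate, relaxed molecules of the two sides, in electronic energy at ωB97M-V/def2-TZVP//B3LYP-D3(BJ)/def2-SVP in the gas phase. Another figure is a reaction energy of -19.3 kcal/mol between the minima at the two ends of the path, in electronic energy at B3LYP-D3(BJ)/def2-SVP in the gas phase. The blind forecast of -15.0 kcal/mol for the reaction energy in electronic energy between the separate, relaxed molecules of the two sides at ωB97M-V/def2-TZVP//B3LYP-D3(BJ)/def2-SVP in the gas phase came out 11.3 kcal/mol too high.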